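The forecaster could see the drawn structures, the bonds that change, the method and the medium; it saw no calculated number. The step as drawn is `[CH2:1]([O:9][c:4]1[cH:10][c:8](c(c2c1c(=O)cc(o2)-c1ccccc1)OC)OCCCCN1CCCC1)[CH:5]=[CH2:6]>>C(CCN1CCCC1)CO[C:8]1[C@@H:10]([C:4](=[O:9])c2c(oc(cc2=O)-c2ccccc2)C=1OC)[CH2:6][CH:5]=[CH2:1]`.

Read it as you would read any drawing. In the reactant an allyl group hangs on O9, and O9 sits on the ring carbon C4. Next to C4 is C10, a ring carbon with a hydrogen on it, and next to C10 is C8, which carries the oxygen chain ending in a pyrrolidine ring. On the product side C1-O9 breaks and C6-C10 forms, and C10 becomes a saturated carbon carrying the allyl group. O9-C4 becomes double, so C4 is a ketone carbon. C5-C1 turns into a double bond and C6-C5 falls to a single bond. C4-C10 and C10-C8 each drop to a single bond. In kind, the step is the Claisen rearrangement of an allyl aryl ether.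

The forecaster reasoned that the step would cost the ring its benzenoid character. It reasoned that nothing in the gas phase would stabilise charge. The forecaster reasoned from the parent allyl aryl ether and expected several features of this molecule to lower that figure. The alkoxy group on C8 should make C10 more nucleophilic and should stabilise a polarised transition state. The pyranone carbonyl should withdraw electron density and should help O9 take on ketone character. The pyrrolidine chain and the phenyl ring should have little effect. For the geometry, the forecaster pictured a dissociative transition state with the breaking of C1-O9 further along than the making of C6-C10. It reasoned that an uphill product should make the transition state somewhat late. It expected C1-O9 to be stretched and C6-C10 to be the longer of the two.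

Now for the calculation. A neural network potential named OrbMol v2 produced both energies and geometries. Barriers start from the reactant-side minimum, as gas-phase electronic energy.

The price of the step comes out as a barrier of 36.2 kcal/mol. The blind guess of 35.5 kcal/mol for the barrier lay 0.7 kcal/mol too low. Between reactant and product the computation finds a 4.8 kcal/mol reaction energy from start to end of the path. The path was followed from a single starting conformer.

Next, the bonds at the saddle point. The Wiberg bond orders are those of GFN2-xTB. The two bonds drawn as forming and breaking carry a C6-C10 bond order of 0.34 at the transition state and a C1-O9 bond order of 0.34. The ring bonds on either side of C10 carry a C4-C10 bond order of 1.21 and a C10-C8 bond order of 1.21. The carbon-oxygen bond of the coming ketone carries an O9-C4 bond order of 1.44. The allyl unit carries a C5-C1 bond order of 1.45 and a C6-C5 bond order of 1.48.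

Then the distances, beginning with the bond that breaks. The reactant has C1-O9 of length 1.44 Å at the reactant end of the path. Against that stands C1-O9 measuring 2.03 Å in the transition structure. The forecast of 2.12 Å for C1-O9 proved 0.09 Å too long. For the new carbon-carbon bond, the computation yields C6-C10 at 1.55 Å at the path's product end, set beside a C6-C10 length of 2.18 Å in the transition structure. The guess of 2.32 Å for C6-C10 turned out 0.14 Å too long. The potential stands in for ωB97M-V/def2-TZVPD. One shift fitted to DFT on steps of this kind lowered the energy of the saddle point by three tenths of a kcal/mol.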